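Begin at the reactant end of the path, before any bond has started to change. Take the reaction as drawn: `C[Si:2](C)(C)[C@H:9]1[CH:8]=[CH:4][C:7](Cl)=[CH:3]1>>C[Si:2](C)(C)[C@@H:8]1[CH:9]=[CH:3][C:7](Cl)=[CH:4]1`. As drawn, from left to right, this step is a [1,5]-sigmatropic shift of a silyl group around a cyclopentadiene ring.

Now look at what you have in front of you. What is the reactant? It is a cyclopentadiene: a five-membered ring of carbon atoms that holds two carbon-carbon double bonds and one saturated ring carbon. Which atom is the saturated one? It is C9. That carbon carries one hydrogen and, through Si2, a trimethylsilyl group, and so the silicon holds three methyl groups and the ring carbon. Walk round the ring from C9 and you meet C8, C4, C7 and C3, and then you are back at C9. As drawn, C8 is double-bonded to C4, and C7 is double-bonded to C3.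

What sits on the other ring atoms? C8, C4 and C3 each carry one hydrogen. C7 carries the chlorine atom, the one ring substituent apart from the silyl group. You will see that C7 has C4 and C3 as its ring neighbours, and that it is bonded to neither C8 nor C9.

What has to change between the two ends? Si2-C9 breaks and Si2-C8 forms, and the silyl group passes from C9 to its ring neighbour C8. The double bonds have to shift as well. C8-C4 drops to a single bond, and C7-C3 drops to a single bond. C9-C3 rises to a double bond, and C4-C7 rises to a double bond.

And what do you have at the product end? C8 is now the saturated ring carbon, with its hydrogen and the silyl group. C9 keeps its hydrogen and is double-bonded to C3, and C7 keeps its chlorine atom and is double-bonded to C4. No bond to a methyl group or to the chlorine atom changes. Now set the two plain structures side by side, `C[Si](C)(C)[C@H]1C=CC(Cl)=C1` and `C[Si](C)(C)[C@@H]1C=CC(Cl)=C1`. The two strings differ in the chirality mark alone, and the product is the mirror image of the reactant.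

How far a bond has come means the share that it has made of its change in Wiberg bond order between the path's two ends; energies are electronic, at B3LYP-D3(BJ)/def2-SVP, in the gas phase, counted from the minimum at the reactant end of the path. This step's barrier is 14.9 kcal/mol and its reaction energy 0.0 kcal/mol. At the saddle point Si2-C8 measures 2.21 Å (bond order 0.38) and Si2-C9 measures 2.22 Å (bond order 0.37). On the mean the two forming and breaking bonds have come 50% of their way at the saddle point; the 152 steps of its class computed alike show a median of 51%, eight of ten between 49% and 54%: this step lies at the lower edge of that span, within a point of its end. Halved at the median of their reaction energies, +1.4 kcal/mol, these steps show a median of 50% at the saddle points of the half with the lower reaction energies and of 52% in the other half: in this class the bonds have come less far at the saddle points of the steps with the lower reaction energies; this step is of the half with the lower reaction energies. Three classes, computed alike and ordered by their median reaction energies, each with that median and, behind it, the median of how far the bonds have come at its saddle points: 118 steps of the kind a 1,3-dipolar cycloaddition of a nitrile oxide to an alkyne: -76.2 kcal/mol, 18%; 174 steps of the kind a 6 pi electrocyclic ring closure: -22.7 kcal/mol, 40%; this step's own class, 152 steps: +1.4 kcal/mol, 51%. A next step of this step's class has 3 points to allow for around the class's median: eight of ten or more of its steps keep within that; less far the lower that next step's reaction energy.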